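We put the reaction on the board: `CC1(C)Cc2c([c:3]([O-:6])c(Br)c(Br)c2Br)O1.N(C(=O)[CH2:7][Cl:2])C>>c12c(CC(O1)(C)C)c(Br)c(Br)c(Br)[c:3]2[O:6][CH2:7]C(=O)NC.[Cl-:2]`. The step is a halide displacement at carbon by an aryloxide.

On first sight of the structures, the forecaster pictured O6 attacking C7 from the rear while chloride leaves.

Let us stay with the drawing for a moment. The substrate is a bicyclic anion, a benzene ring fused to a five-membered ring that holds a ring oxygen and a carbon with two methyl groups. Three bromine atoms stand on the benzene ring, and the negative charge is drawn on O6. The chloroacetamide has a methyl group on its amide nitrogen, and C7 stands between the carbonyl carbon and Cl2. As drawn, O6-C7 forms and C7-Cl2 breaks.

The forecaster reasoned that ion-dipole attraction between the anion and the neutral amide should bring the electronic energy of the transition state to around that of the separated partners. It reasoned that the nucleophile should be weak because the three bromine atoms would spread the negative charge. The forecaster argued that the neighbouring ring oxygen would withdraw charge as well. It thought that the amide carbonyl should help by stabilising the carbon under attack. The forecaster reasoned that two species becoming one should add an entropy cost to the free energy. The forecaster concluded that these terms should give one definite figure for the barrier. It judged that the stabilised nucleophile should govern how far each bond stretches, and it guessed a length for O6-C7 and for C7-Cl2 at the saddle point.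

Now we take the questions one at a time, beginning with the height. Throughout, barriers start from the separate molecules, in gas-phase free energy (298 K, 1 atm, Grimme's treatment of low modes), save where noted. The neural network potential OrbMol v2 provided the coordinates and energies.

For this step the calculation finds a barrier that comes to 18.5 kcal/mol. The blind guess of 13.0 kcal/mol for the barrier ended up 5.5 kcal/mol too low. Setting the two sides of the equation against each other, we have a 9.6 kcal/mol reaction energy between the separated, relaxed molecules of the two sides. The barrier comes from one starting conformer.

Next we look at the saddle point itself. For the bonds, GFN2-xTB yielded both the charges and the Wiberg bond orders. Around C7 the optimised structure has an angle O6-C7-Cl2 of 171° at the transition state. We read a bond order of 0.41 for O6-C7 at the saddle beside a bond order of 0.41 for C7-Cl2, and on the aryloxide side we find a bond order of 1.27 for C3-O6. Between the two partners, the substrate has given up charge at the transition state, and the chloroacetamide has taken up charge at the transition state.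

Now the breaking bond. Here the computed structures have C7-Cl2 at 1.78 Å in the path's first minimum and a C7-Cl2 distance of 2.35 Å in the transition state. The guess of 2.22 Å for C7-Cl2 came out 0.13 Å too short.

The forming bond comes next. On this side we write down an O6-C7 distance of 1.43 Å at the product end of the path and an O6-C7 distance of 1.91 Å in the transition state. The forecast of 1.93 Å for O6-C7 lay 0.02 Å too long. The potential approximates ωB97M-V in def2-TZVPD. In a polar solvent, which stabilises the halide ion, such an alkylation as a rule runs downhill; the uphill reaction energy holds for the gas phase.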